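What do the frontier orbitals of the two molecules offer each other? The step in question is `O=[C:7]=[C:9](F)F.CC[C:2]#[C:8]CC(C)C>>CC[C:2]1=[C:8](CC(C)C)[C:9](F)(F)[C:7]1=O`. Partner A is `O=[C:7]=[C:9](F)F`, which bears C7 and C9, and partner B is `CC[C:2]#[C:8]CC(C)C`, which bears C2 and C8. One side offers the HOMO of partner A at -6.6 eV at B3LYP-D3(BJ)/def2-SVP and the LUMO of partner A at -2.8 eV at B3LYP-D3(BJ)/def2-SVP. The other side offers the HOMO of partner B at -6.7 eV at B3LYP-D3(BJ)/def2-SVP and the LUMO of partner B at 1.1 eV at B3LYP-D3(BJ)/def2-SVP. Which pairing of a filled with an empty orbital has the narrower gap? The gap from the HOMO of partner A to the LUMO of partner B at B3LYP-D3(BJ)/def2-SVP, 7.7 eV, is larger than the gap from the HOMO of partner B to the LUMO of partner A at B3LYP-D3(BJ)/def2-SVP, 4.0 eV. A gap between orbitals of separate molecules leaves open whether charge moves at all, and in which direction, so that question stays on the table until the saddle point.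

The step drawn here, read from left to right, is a [2+2] cycloaddition of a ketene with an alkyne to a cyclobutenone.

Now the drawing. C9 carries two fluorine atoms and is double-bonded to C7, which carries the oxygen. C2 and C8 are the alkyne carbons: C2 bears an ethyl group, C8 an isobutyl group. Two bonds form, C9-C8 and C7-C2. C9-C7 drops to a single bond, and C2-C8, drawn triple on the left, is drawn double on the right. The product holds a four-membered ring. Do the two new bonds grow in step, or does one run ahead of the other?

Charges are IAO charges and bond orders are Wiberg bond orders in the IAO basis. Which of C9-C8 and C7-C2 has come further at the saddle point, and how much of C9-C7 and C2-C8 remains there? The saddle point shows lengths of 2.77 Å for C9-C8 and 1.97 Å for C7-C2 at the transition state. The finished ring has C9-C8 at 1.52 Å at the product end of the path and C7-C2 at 1.49 Å. Distances alone say nothing direct about bonding, so the bond orders come next. The bond order of C9-C8 at the transition state, 0.06, is smaller than that of C7-C2, 0.33. C9-C8 has made 6% of its change in bond order at the transition state, and C7-C2 has made 32% of its change in bond order. Along the path C9-C8 lags behind C7-C2. The old bonds stand at a bond order of 1.51 for C9-C7 at the transition state and a bond order of 2.40 for C2-C8.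

What kind of path is this, and where on it does the saddle point lie? The path runs in two stages through a single transition state, with no minimum between them. The structure has a synchronicity of 0.33 at the transition state. The transition state is early.

Back to the open matter of the electrons: which partner gives them? Partner B has given up 0.27 e of charge at the transition state, and partner A has taken up 0.27 e of charge at the transition state.

How high is the barrier, and how much does its height hang on the method? Unless something else is named, barriers are counted from the complex of the two partners and given in electronic energy, in the gas phase, at B3LYP-D3(BJ)/def2-SVP. Level after level on the same structures (the saddle point and the minima on both sides, from B3LYP-D3(BJ)/def2-SVP), the barrier in electronic energy above the complex of the two partners in the gas phase reads 3.9 kcal/mol at B3LYP-D3(BJ)/def2-SVP, 5.0 kcal/mol at M06-2X/6-311+G(d,p), 1.4 kcal/mol at PBE0-D3(BJ)/def2-SVP and 5.8 kcal/mol at ωB97M-V/def2-TZVP. What does a surrounding medium do to it? Going from the gas phase to the SMD (solvation model based on density) continuum model of acetonitrile at B3LYP-D3(BJ)/def2-SVP, in electronic energy, lowers the barrier, counted from the complex of the two partners, by 2.6 kcal/mol. And where does the step end? The calculation closes it with a reaction energy that comes to -69.2 kcal/mol in electronic energy between the minima at the two ends of the path at B3LYP-D3(BJ)/def2-SVP in the gas phase.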